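`C/[N:8]=[N+:7](\C)[N-:4]C(=O)C(F)(F)F.COC(=O)O[CH:6]=[CH2:9]`

The bonds to be made and altered run between the labelled atoms N4, N7, N8, C6 and C9 of `C/[N:8]=[N+:7](\C)[N-:4]C(=O)C(F)(F)F.COC(=O)O[CH:6]=[CH2:9]>>COC(=O)O[C@@H:6]1[N:4](C(=O)C(F)(F)F)[N:7](C)[N:8](C)[CH2:9]1`. As drawn, from left to right, this step is a 1,3-dipolar cycloaddition of an azimine to an alkene.

The azimine `C/[N:8]=[N+:7](\C)[N-:4]C(=O)C(F)(F)F` is an open chain of three nitrogen atoms. N8 is a terminal nitrogen; it bears a methyl group and is joined by a double bond to N7. N7 is the central nitrogen; it carries a methyl group and the formal positive charge, and it is joined by a single bond to N4. N4, the other terminal nitrogen, carries the formal negative charge and the trifluoroacetyl group, attached through its carbonyl carbon. The alkene `[CH2:9]=[CH:6]OC(=O)OC` is methyl vinyl carbonate. C6 is its substituted alkene carbon, bonded to one hydrogen and to an oxygen of the methyl carbonate group. C9 is its methylene end, with two hydrogens.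

Two new bonds are needed, and each joins an end of the nitrogen chain to an alkene carbon: N8-C9 forms at the methyl-bearing terminal nitrogen, and N4-C6 forms at the acylated nitrogen. N8-N7 drops to a single bond, and C9-C6 drops to a single bond. N7-N4 is drawn as a single bond on both sides of the arrow.

The product `COC(=O)O[C@H:6]1[CH2:9][N:8](C)[N:7](C)[N:4]1C(=O)C(F)(F)F` holds a saturated five-membered ring of three nitrogens and two carbons, and both formal charges are gone. C6 now bears the carbonate oxygen, N4 and C9, and it is drawn as a stereocentre of one configuration, while N8 carries its methyl group and the new bond to C9.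

Barriers from the separated molecules, in electronic energy, in the gas phase, on geometries optimised at B3LYP-D3(BJ)/def2-SVP. This step's barrier is 13.2 kcal/mol at M06-2X/def2-TZVP and 11.9 kcal/mol at ωB97M-V/def2-TZVP: it moves by -1.3 kcal/mol. The 154 steps of its class computed alike show -0.6 kcal/mol in the median for that change, eight of ten between -1.4 kcal/mol and +0.2 kcal/mol: this step lies inside that span. The barrier at M06-2X/def2-TZVP with the class's median added came within 0.8 kcal/mol of the barrier at ωB97M-V/def2-TZVP in eight of ten or more of these steps: allow for as much on a next step of the class. Tried on this step: 12.6 kcal/mol expected, 11.9 kcal/mol found at ωB97M-V/def2-TZVP: off by 0.7 kcal/mol, inside the allowance.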